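Start with the bonds to be made and broken, labelled atom by atom in the reaction as drawn: `FC(F)(F)[C:7]#[N+:3][S-:6].C[CH:8]=[O:1]>>C[C@@H:8]1[C:7](C(F)(F)F)=[N:3][S:6][O:1]1`. As drawn, from left to right, this step is a 1,3-dipolar cycloaddition of a nitrile sulfide to a carbonyl group. This way round is one of two ways in which these two partners could add; calculation alone does not settle which way such partners take in an experiment.

Two bonds form, C7-C8 and S6-O1, and no bond breaks as drawn. The molecule on the left is a nitrile sulfide, a chain of C7, N3 and S6 with a formal positive charge on N3 and a formal negative charge on S6. C7 carries a trifluoromethyl group. The other molecule is acetaldehyde: its carbonyl carbon C8 carries a methyl group and a hydrogen, and its oxygen is O1. C8-O1 drops to a single bond. C7-N3, a triple bond on the left, is a double bond in the product. The product is a neutral five-membered ring, made up of C8, O1, S6, N3 and C7. In that ring C8 is a stereocentre, bearing the methyl group, the hydrogen, O1 and C7, and the product is drawn as one mirror form.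

Every barrier is taken from the separated molecules; a solvent model enters by single points alone, on the geometries optimised in the gas phase; barriers are told in electronic energy, at B3LYP-D3(BJ)/def2-SVP. This step has a barrier of 9.8 kcal/mol in the gas phase and one of 12.0 kcal/mol in a conductor-like polarizable continuum model of acetonitrile: the change of medium shifts the barrier by +2.2 kcal/mol. Looking at all 49 counted steps of this class, the median of the shifts is +3.8 kcal/mol, and +2.1 kcal/mol to +5.4 kcal/mol is the span of eight in ten; this step does not belong to those counted and lies within that span; most steps with a note of their own were left out of such counts, and so was this one. If a further step of this class is in question, the estimate of the barrier in the conductor-like model of acetonitrile is the value in the gas phase plus 3.8 kcal/mol, in most cases within 1.7 kcal/mol, the farthest that the span runs from its median; no error of a continuum model is in that margin, only the spread of the shift. Carried out on this step, the rule gives 9.8 kcal/mol plus 3.8 kcal/mol, that is 13.6 kcal/mol, while the conductor-like model of acetonitrile gives 12.0 kcal/mol; the gap, 1.6 kcal/mol, lies inside the margin; had nothing been added, 2.2 kcal/mol would lie between the two.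

How often such an estimate holds was counted on some computed cases of the class; for further cases it may hold less often.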